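`FC(F)(F)[C:4]1=[CH:8][C@@H:9](c2ccccc2)[O:2]1>>FC(F)(F)[C:4](/[CH:8]=[CH:9]/c1ccccc1)=[O:2]`

`C[Si](C)(C)[C@H:9]1[CH:8]=[C:4](C(F)(F)F)[O:2]1>>C[Si](C)(C)/[CH:9]=[CH:8]/[C:4](C(F)(F)F)=[O:2]`

Taken from left to right as drawn, the one reaction is a four-electron ring opening of a 2H-oxete and so is the other.

Note to self, same skeleton in both members: a four-membered ring of O2, C4, C8 and C9, with a trifluoromethyl group on C4 and a hydrogen each on C8 and C9. On the left-hand side of each reaction stands that ring, with a double bond between C4 and C8 and with O2 bonded to both C4 and C9. On the right-hand side stands an open chain: a ketone with the trifluoromethyl group on its carbonyl carbon C4 and a carbon-carbon double bond attached to that carbon. Gone is O2-C9, the one bond that breaks, and with it the ring. C4-C8 drops to a single bond. O2-C4 rises to a double bond. C8-C9 rises to a double bond. The one change of group is on C9: the phenyl member carries a phenyl ring there, bonded through a ring carbon, and the trimethylsilyl member carries a trimethylsilyl group, bonded through silicon. On the left-hand side the group sits directly on C9, a ring atom and one end of the bond that breaks. On the right-hand side it sits on C9 again, now one end of the new double bond and two bonds away from C4.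

What is compared throughout is the electronic reaction energy in the gas phase; lower means further towards the negative; at 1.0 kcal/mol or less apart, two reaction energies are too close to call; structures are not part of the comparison: reactants and products are those optimised at B3LYP-D3(BJ)/def2-SVP for both levels; both reaction energies are defined alike: the difference between the reactant and the product, each at its lowest located minimum, with the left-hand side subtracted.

At B3LYP/def2-SVP the phenyl member shows a reaction energy of -33.3 kcal/mol, the trimethylsilyl member one of -28.3 kcal/mol, so that the phenyl member lies 5.0 kcal/mol lower.

Taken at B3LYP-D3(BJ)/def2-SVP, the reaction energy is -33.3 kcal/mol in the phenyl member's case and -27.7 kcal/mol in the trimethylsilyl member's; the phenyl member's reaction energy is the lower of the two, by 5.6 kcal/mol.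

The difference, the trimethylsilyl member's reaction energy less the phenyl member's, is itself a reaction energy: that of a formal exchange, the trimethylsilyl member's reaction run forwards and the phenyl member's run backwards.

The phenyl member's reaction energy shifts by 0.0 kcal/mol between B3LYP/def2-SVP and B3LYP-D3(BJ)/def2-SVP; the trimethylsilyl member's shifts by +0.6 kcal/mol; the difference was +5.0 kcal/mol and becomes +5.6 kcal/mol: a change of 0.6 kcal/mol.

The count for this class covers 368 pairs built from 264 reactions: 0.3 kcal/mol is the median size of a difference's change, 0.6 kcal/mol that of a reaction energy's shift; in eight pairs out of ten the change is 0.6 kcal/mol or less; ranking is possible at B3LYP/def2-SVP for 310 pairs: at B3LYP-D3(BJ)/def2-SVP the ranking comes out the same in 297, opposite in none, too close to call in 13; this pair was itself counted.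

Looking ahead to the next pair of this class, carry the difference at B3LYP/def2-SVP over unchanged; eight times out of ten the difference at B3LYP-D3(BJ)/def2-SVP lies within 0.6 kcal/mol of that; of the 310 ranked pairs the ranking survives in 297; single reaction energies are shifted at least twice as much, 0.6 kcal/mol against 0.3 kcal/mol in the median; the accuracy of either level is not what these counts test.

The rule, applied to this pair, misses by 0.6 kcal/mol, within the 0.6 kcal/mol allowed; at B3LYP/def2-SVP as at B3LYP-D3(BJ)/def2-SVP, the lower reaction energy belongs to the phenyl member.

How often such an estimate holds was counted on some computed cases of the class; for further cases it may hold less often.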